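`[O:7]=[CH2:3].C=C=[CH:1][OH:4]`

Let us write down what has to happen: C3-H1 and O7-H4 must form, and H1-C1 and H4-O4 must break. On the board we have `C=O` and `C=C=CO`, and the labels run like this: `[O:7]=[CH2:3].C=C=[CH:1][OH:4]>>[OH:7][CH3:3].C=C=[C:1]=[O:4]`. H1 travels from C1 to C3, and H4 travels from O4 to O7. Both hydrogens start on neighbouring atoms of one molecule and land on neighbouring atoms of the other. C1-O4 rises to a double bond, and C3-O7 drops to a single bond. We end with `CO` and `C=C=C=O`.

At the saddle point the reacting atoms C3, H1, C1, O4, H4 and O7 form a ring of six atoms. That saddle point and the minima on both sides are optimised at B3LYP-D3(BJ)/def2-SVP, and every other level on our board is a single point on those geometries. How high does the saddle point stand? What is the balance between the two sides? And how far do these numbers differ from level to level?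

Unless something else is named, an energy here is an electronic energy at B3LYP-D3(BJ)/def2-SVP in the gas phase, and a barrier is counted from the separated molecules. We begin at the geometry's own level, where the calculation has a barrier of 23.8 kcal/mol in electronic energy above the separated molecules at B3LYP-D3(BJ)/def2-SVP in the gas phase. For the two sides we write down a reaction energy of -1.2 kcal/mol in electronic energy between the separate, relaxed molecules of the two sides at B3LYP-D3(BJ)/def2-SVP in the gas phase.

Now we keep the geometries and take up M06-2X/def2-TZVP. The saddle point now comes out with a barrier of 31.9 kcal/mol in electronic energy above the separated molecules at M06-2X/def2-TZVP//B3LYP-D3(BJ)/def2-SVP in the gas phase. Between the two sides we have a reaction energy of 0.1 kcal/mol in electronic energy between the separate, relaxed molecules of the two sides at M06-2X/def2-TZVP//B3LYP-D3(BJ)/def2-SVP in the gas phase. What is the shift for the barrier? Set against B3LYP-D3(BJ)/def2-SVP, M06-2X/def2-TZVP//B3LYP-D3(BJ)/def2-SVP raises the barrier, counted from the separated molecules, by 8.0 kcal/mol, both in electronic energy in the gas phase.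

One further level remains on the board, again as a single point on those geometries. Here the saddle point carries a barrier of 33.9 kcal/mol in electronic energy above the separated molecules at ωB97M-V/def2-TZVP//B3LYP-D3(BJ)/def2-SVP in the gas phase. The two sides are separated by a reaction energy of 0.7 kcal/mol in electronic energy between the separate, relaxed molecules of the two sides at ωB97M-V/def2-TZVP//B3LYP-D3(BJ)/def2-SVP in the gas phase. We close the column with the shift for this barrier: set against B3LYP-D3(BJ)/def2-SVP, ωB97M-V/def2-TZVP//B3LYP-D3(BJ)/def2-SVP raises the barrier, counted from the separated molecules, by 10.1 kcal/mol, both in electronic energy in the gas phase.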